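`CS(=O)(=O)[C:6]([CH:8]=[CH2:1])=[CH2:5].O=C/[CH:9]=[CH:4]/Cl`

Look at the ring of six reacting atoms in which everything happens: C1, C8, C6, C5, C9 and C4. You get it by laying the diene `C=CC(=C)S(C)(=O)=O` against its partner `O=C/C=C/Cl`, and the labelled reaction reads `CS(=O)(=O)[C:6]([CH:8]=[CH2:1])=[CH2:5].O=C/[CH:9]=[CH:4]/Cl>>CS(=O)(=O)[C:6]1=[CH:8][CH2:1][C@@H:4](Cl)[C@H:9](C=O)[CH2:5]1`. The methylsulfonyl group stands on C6, the chlorine on C4 and the aldehyde group on C9.

What must change? Two new bonds: C1-C4 forms and C5-C9 forms. Inside the diene, C1-C8 drops to a single bond, C6-C5 drops to a single bond, and C8-C6 rises to a double bond. In the other partner, C4-C9 drops to a single bond. The product `CS(=O)(=O)C1=CC[C@@H](Cl)[C@H](C=O)C1` is a cyclohexene. The saddle point that was located is the exo one, with the diene s-cis.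

Now the question of the hour: how high is the barrier? Before you write a number down, you have to say what kind of number it is. Our convention is this: energies are given in electronic energy at ωB97M-V/def2-TZVP//B3LYP-D3(BJ)/def2-SVP in the gas phase, unless something else is named, and a barrier is counted from the separated molecules.

On that footing the step shows a 16.5 kcal/mol barrier in electronic energy above the separated molecules at ωB97M-V/def2-TZVP//B3LYP-D3(BJ)/def2-SVP in the gas phase.

From where else can you count? The two molecules form a complex on their way to the saddle point, and that complex is a starting point of its own. Counted from there, the same saddle point shows a 20.3 kcal/mol barrier in electronic energy above the complex of the two partners at ωB97M-V/def2-TZVP//B3LYP-D3(BJ)/def2-SVP in the gas phase. How far apart do the two zeros lie at the level of the geometry itself? There, counted from the complex of the two partners the barrier in electronic energy at B3LYP-D3(BJ)/def2-SVP in the gas phase is 6.0 kcal/mol higher than counted from the separated molecules. The depth of the complex is no sharp number here: in a double-zeta basis close partners borrow each other's basis functions, and that lowers both the complex and the transition state by a few kcal/mol against the separated molecules.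

Next question: what do other levels make of the very same geometries? Side by side, with the saddle point and the minima on both sides kept as optimised at B3LYP-D3(BJ)/def2-SVP, the barrier in electronic energy above the separated molecules in the gas phase comes to 9.3 kcal/mol at B3LYP-D3(BJ)/def2-SVP, 13.5 kcal/mol at B3LYP-D3(BJ)/def2-TZVP, 7.9 kcal/mol at PBE0-D3(BJ)/def2-SVP, 17.9 kcal/mol at ωB97X-D/def2-TZVP and 16.5 kcal/mol at ωB97M-V/def2-TZVP. You can also read each one as a shift against the geometry's own level. For the change of basis alone, in electronic energy in the gas phase, the change from B3LYP-D3(BJ)/def2-SVP to B3LYP-D3(BJ)/def2-TZVP//B3LYP-D3(BJ)/def2-SVP raises the barrier, counted from the separated molecules, by 4.2 kcal/mol. For the change of functional alone, in electronic energy in the gas phase, the change from B3LYP-D3(BJ)/def2-SVP to PBE0-D3(BJ)/def2-SVP//B3LYP-D3(BJ)/def2-SVP lowers the barrier, counted from the separated molecules, by 1.5 kcal/mol. With both changed, in electronic energy in the gas phase, the change from B3LYP-D3(BJ)/def2-SVP to ωB97X-D/def2-TZVP//B3LYP-D3(BJ)/def2-SVP raises the barrier, counted from the separated molecules, by 8.6 kcal/mol.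

And what does a surrounding medium do to the count? Take acetonitrile to begin with: going from the gas phase to a conductor-like polarizable continuum model of acetonitrile at B3LYP-D3(BJ)/def2-SVP, in electronic energy, moves the barrier, counted from the separated molecules, by 0.4 kcal/mol, which counts as about the same. With the other model of acetonitrile, going from the gas phase to the SMD (solvation model based on density) continuum model of acetonitrile at B3LYP-D3(BJ)/def2-SVP, in electronic energy, moves the barrier, counted from the separated molecules, by 0.1 kcal/mol, which counts as about the same. Then toluene: going from the gas phase to a conductor-like polarizable continuum model of toluene at B3LYP-D3(BJ)/def2-SVP, in electronic energy, moves the barrier, counted from the separated molecules, by 0.2 kcal/mol, which counts as about the same. With the other model of toluene, going from the gas phase to the SMD (solvation model based on density) continuum model of toluene at B3LYP-D3(BJ)/def2-SVP, in electronic energy, moves the barrier, counted from the separated molecules, by 0.2 kcal/mol, which counts as about the same.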